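What lay before the forecaster was the reaction as drawn: `C=CC[N+:2](=[CH2:5])[O-:4].C1C[CH:8]=[CH:1]O1>>C=CC[N:2]1[CH2:5][C@@H:1]2OCC[C@@H:8]2[O:4]1`. The bonds that change were in view as well, along with the level and the medium. No number of the calculation was in view.

As drawn, from left to right, this step is a 1,3-dipolar cycloaddition of a nitrone to an alkene.

Partner A is `C=CC[N+:2](=[CH2:5])[O-:4]`, which bears N2, O4 and C5, and partner B is `[CH:8]1=[CH:1]OCC1`, which bears C1 and C8.

What do the structures show? In partner A, N2 carries an allyl group and a formal positive charge, O4 carries a formal negative charge, and C5 is a methylene end doubly bonded to N2. In partner B, a five-membered ring holds the double bond between C1 and C8. C1 is joined to the ring oxygen and C8 to a ring methylene. Two bonds form, C5-C1 and O4-C8. C5-N2 drops to a single bond. C1-C8 drops to a single bond. The product holds a new five-membered ring made of N2, C5, C1, C8 and O4, and this ring shares the edge C1-C8 with the ring of partner B. The allyl group stays on N2.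

How high should the barrier be? The forecaster reasoned that the highest occupied orbital of partner B would be concentrated on C8. It reasoned that C5 would be the electrophilic end of the dipole and O4 the nucleophilic end. In the forecaster's view the natural pairing would join C5 with C8 and O4 with C1. The forecaster judged the drawn orientation to be mismatched, with two electron-rich ends set against each other. It expected the mismatch to add to the barrier.

What should the saddle point look like? The forecaster judged C5-C1 to be the electronically better matched of the two new bonds. It expected C5-C1 to be the shorter one at the saddle point and O4-C8 the longer one. It expected both new bonds to be still long at that point. It concluded that the saddle point should lie early on the path.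

Now to the calculation, and to the height of the barrier. Unless something else is named, an energy here is an electronic energy at ωB97M-V/def2-TZVP on geometries from B3LYP-D3(BJ)/def2-SVP in the gas phase and a barrier is counted from the separated molecules. The path computed for this step runs through the endo saddle point, though the exo one is lower in energy. Keeping the structures of the saddle point and of the minima on both sides as B3LYP-D3(BJ)/def2-SVP gave them, the barrier in electronic energy above the separated molecules in the gas phase is 10.8 kcal/mol at B3LYP-D3(BJ)/def2-SVP, 16.2 kcal/mol at M06-2X/6-311+G(d,p), 13.5 kcal/mol at M06-2X/6-31G(d), 16.3 kcal/mol at ωB97X-D/6-311+G(d,p) and 17.1 kcal/mol at ωB97M-V/def2-TZVP. The blind forecast of 14.0 kcal/mol for the barrier in electronic energy above the separated molecules at ωB97M-V/def2-TZVP//B3LYP-D3(BJ)/def2-SVP in the gas phase lies 3.1 kcal/mol under the calculated value.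

What lies at the end of the path? Between the two sides the calculation finds a -38.0 kcal/mol reaction energy at ωB97M-V/def2-TZVP//B3LYP-D3(BJ)/def2-SVP in the gas phase, in electronic energy, between the separate, relaxed molecules of the two sides. Is there a stop on the way? The path has a single stage.

What does the climb cost each partner, and what does their contact return? The 15.1 kcal/mol of electronic energy to distort partner A, the 10.8 kcal/mol of electronic energy to distort partner B and the electronic interaction energy of -15.1 kcal/mol between them add up to the barrier of 10.8 kcal/mol in electronic energy above the separated molecules at B3LYP-D3(BJ)/def2-SVP in the gas phase.

Does a continuum around the molecules alter the climb? At B3LYP-D3(BJ)/def2-SVP, in electronic energy, the SMD (solvation model based on density) continuum model of toluene in place of the gas phase raises the barrier, counted from the separated molecules, by 1.6 kcal/mol. For the other solvent, at B3LYP-D3(BJ)/def2-SVP, in electronic energy, the SMD (solvation model based on density) continuum model of acetonitrile in place of the gas phase raises the barrier, counted from the separated molecules, by 2.6 kcal/mol.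

Now the two new bonds at the saddle point. The optimised structure has C5-C1 measuring 2.13 Å at the transition state. The forecast of 2.15 Å for C5-C1 is 0.02 Å longer than the calculated value and counts as a hit. On the side of the oxygen, the same structure has O4-C8 measuring 2.18 Å. The forecast of 2.35 Å for O4-C8 is 0.17 Å longer than the calculated value. For scale, the product carries C5-C1 measuring 1.52 Å at the product end of the path and O4-C8 measuring 1.43 Å.

How far along the path does the saddle point stand? The bond orders are of Wiberg's kind, in the IAO basis and the charges are IAO charges, at B3LYP-D3(BJ)/def2-SVP. The two new bonds show C5-C1 with a bond order of 0.40 at the transition state and O4-C8 with a bond order of 0.32. Inside the partners, the saddle point has C5-N2 with a bond order of 1.33, C1-C8 with a bond order of 1.45 and N2-O4 with a bond order of 1.22. Against the whole path, C5-C1 stands at 41% of its change in bond order, and O4-C8 stands at 34% of its change in bond order. The two forming bonds have made 38% of their change in bond order on average. The blind forecast that the transition state would be early holds: the saddle point is early.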